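In the step `N#Cc1ccc(-c2cccc(-[c:8]3[n:2][s:5][c:9](=O)[o:4]3)c2)cc1>>N#Cc1ccc(-c2cccc([C:8]#[N+:2][S-:5])c2)cc1.O=[C:9]=[O:4]`, which bonds change, in what sequence, and how high is the barrier?

C8 carries an aryl ring and stands between N2 and O4. C9 carries the carbonyl oxygen and stands between S5 and O4. The aryl ring on C8 bears a second benzene ring at its meta position, and the cyano group sits para on that outer ring. The reactant holds a five-membered ring, and two of its bonds break: C8-O4 and S5-C9. C8 and N2 stay with S5 in the fragment that keeps the aryl group, where C8-N2 is drawn as a triple bond. C9 leaves with O4 in carbon dioxide, where C9-O4 is drawn as a double bond.

As drawn, from left to right, this step is a loss of carbon dioxide from a 1,3,4-oxathiazol-2-one to a nitrile sulfide.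

The forecaster reasoned that S5-C9 would be the longest and weakest bond of the ring. The forecaster argued that C8-O4 would carry partial double-bond character, and that this bond would resist stretching until S5-C9 was largely gone. S5-C9 should thus change before C8-O4. The forecaster concluded that a single transition state and no intermediate would make the path run in one stage. The step should be mildly uphill in electronic energy, and that should put the transition state late. The forecaster reasoned that this ring would need heating to fall apart, and it guessed the height of the barrier from that.

To follow the energies: barriers are counted from the minimum at the reactant end of the path; unless something else is named they are given in electronic energy, in the gas phase, at B3LYP-D3(BJ)/def2-SVP. Charges are IAO charges and bond orders are Wiberg bond orders in the IAO basis.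

Where does the transition state lie? The transition state comes at 48% of the stretch of the path in which the bonds change. There C8-O4 and S5-C9 are the bonds to read: at 48% of the stretch of the path in which the bonds change the electronic energy at B3LYP-D3(BJ)/def2-SVP in the gas phase is 34.1 kcal/mol above the minimum at the reactant end of the path, with C8-O4 at 2.05 Å (bond order 0.27), S5-C9 at 2.20 Å (0.52). The blind forecast that the transition state would be late holds: judged by how far the bond changes have come, the transition state is late.

The climb to this point comes out as a barrier of 34.1 kcal/mol in electronic energy above the minimum at the reactant end of the path at B3LYP-D3(BJ)/def2-SVP in the gas phase. Beside it stands a barrier of 41.8 kcal/mol in electronic energy above the minimum at the reactant end of the path at ωB97M-V/def2-TZVP//B3LYP-D3(BJ)/def2-SVP in the gas phase. On the height of the climb, the blind forecast of 33.0 kcal/mol for the barrier in electronic energy above the minimum at the reactant end of the path at B3LYP-D3(BJ)/def2-SVP in the gas phase came out 1.1 kcal/mol too low, which counts as a hit.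

Do the two bonds change together or one after the other? The blind forecast that S5-C9 would change before C8-O4 along the path does not hold: along the path C8-O4 changes before S5-C9. Read bond by bond, C8-O4 reaches half of its change at 32% of the stretch of the path in which the bonds change, and S5-C9 reaches half of its change at 48% of that stretch. As for the shape of the path, the blind forecast that the path would run in one stage holds: along the path the bonds change in one stage.

Then C8-O4 and S5-C9 are the bonds to read again: at 74% of the stretch of the path in which the bonds change the electronic energy at B3LYP-D3(BJ)/def2-SVP in the gas phase is 28.1 kcal/mol above the minimum at the reactant end of the path, with C8-O4 at 2.30 Å (bond order 0.07), S5-C9 at 2.45 Å (0.26).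

The point at 74% of that stretch is not the path's end: its energy stands 19.6 kcal/mol above the minimum at the product end of the path. The step has a reaction energy of 8.5 kcal/mol in electronic energy between the minima at the two ends of the path at B3LYP-D3(BJ)/def2-SVP in the gas phase. B3LYP-D3(BJ)/def2-SVP puts this step's reaction energy too low: on the same geometries ωB97M-V/def2-TZVP gives +17.7 kcal/mol.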